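`c1csc([C:9]#[N+:8][O-:1])c1.CC[C:7](C)=[CH2:5]`

I start with the ring of five atoms where the bonds change: O1, N8, C9, C7 and C5. I write the step down as drawn: `c1csc([C:9]#[N+:8][O-:1])c1.CC[C:7](C)=[CH2:5]>>CC[C@:7]1(C)[C:9](c2cccs2)=[N:8][O:1][CH2:5]1`. The step drawn here, read from left to right, is a 1,3-dipolar cycloaddition of a nitrile oxide to an alkene. Partner A is `[O-:1][N+:8]#[C:9]c1cccs1`, which bears O1, N8 and C9, and partner B is `[CH2:5]=[C:7](C)CC`, which bears C5 and C7.

Now I read the drawing. C9 carries a thiophene ring. C7 carries a methyl group and an ethyl group. C5 is a bare methylene end. Two bonds form: C9-C7 and O1-C5. Each one joins an end of partner A to an end of partner B. C7-C5 drops to a single bond. C9-N8 is drawn triple on the left and double on the right. The formal charges on N8 and O1 are gone in the product. That settles the bookkeeping.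

I have my questions. How long are the new bonds at the saddle point? How far has each come? Which partner gives electrons? What does it cost to bend each partner into shape? How high is the climb, and where does it end?

I take the lengths now. The saddle point shows 2.24 Å for C9-C7 and 2.22 Å for O1-C5 at the transition state. The product end has a C9-C7 distance of 1.53 Å at the product end of the path and an O1-C5 distance of 1.43 Å.

Next comes progress. Charges are IAO charges and bond orders are Wiberg bond orders in the IAO basis, at B3LYP-D3(BJ)/def2-SVP. The bond order of C9-C7 at the transition state, 0.29, and that of O1-C5, 0.27, are about the same. The two forming bonds have made 29% of their change in bond order on average at the transition state. The old framework at that point has a C9-N8 bond order of 2.02, a C7-C5 bond order of 1.58 and an O1-N8 bond order of 1.40. I place the structure on the path: the saddle point is early, and the path runs in one stage.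

Which way does charge go? Partner B has given up 0.06 e of charge at the transition state, and partner A has taken up 0.06 e of charge at the transition state.

I turn to energies. Energies are given in enthalpy at ωB97M-V/def2-TZVP//B3LYP-D3(BJ)/def2-SVP in the gas phase and a barrier is counted from the separated molecules, unless something else is named. What does the bending cost? The electronic distortion energy of partner A at B3LYP-D3(BJ)/def2-SVP in the gas phase, 21.3 kcal/mol, is larger than that of partner B, 7.3 kcal/mol. Against that stands an electronic interaction energy of -16.7 kcal/mol between the two distorted partners at the transition state at B3LYP-D3(BJ)/def2-SVP in the gas phase.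

How high is the climb? The calculation gives a 16.7 kcal/mol barrier in enthalpy above the separated molecules at ωB97M-V/def2-TZVP//B3LYP-D3(BJ)/def2-SVP in the gas phase.

Where does the step end? It ends with a -45.4 kcal/mol reaction energy in enthalpy between the separate, relaxed molecules of the two sides at ωB97M-V/def2-TZVP//B3LYP-D3(BJ)/def2-SVP in the gas phase.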